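The question is how high the barrier of the step `C[C:9]1(C)[S:5][CH:4]=[CH:8][CH:7]=[C:6]1C(F)F>>C[C:9](C)=[C:6](C(F)F)/[CH:7]=[CH:8]\[CH:4]=[S:5]` lies, how long S5-C9 is at the transition state, and where on the path that transition state stands.

Seeing the structures, the forecaster thought that the thiocarbonyl group of the open chain should be a high-energy function compared with a carbon-sulfur single bond inside a ring. It reasoned that the open chain should therefore lie above the cyclic reactant and that the step should be endergonic. The forecaster concluded that the transition state would be late, with the carbon-sulfur bond already long. The forecaster expected S5-C9 to be stretched well beyond an ordinary single bond at that point. The two methyl groups on C9 were thought to weaken the breaking bond somewhat. The forecaster judged that the difluoromethyl group on C6 would affect the barrier only mildly. It argued that the barrier should exceed that of the oxygen analogue because the thiocarbonyl group would be poorly stabilized.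

The drawing itself can be read as follows. The reactant is a six-membered ring holding one sulfur atom. Its double bonds are C8-C4 and C6-C7, and C9 is saturated, bonded to S5 and C6. In the product the ring is gone, and the chain runs from C9 through C6, C7, C8 and C4 to S5. S5-C9 breaks; S5-C4, C9-C6 and C7-C8 each rise to a double bond; C6-C7 and C8-C4 each drop to a single bond.

As drawn, from left to right, this step is a six-electron ring opening of a 2H-thiopyran, in which the bond from sulfur to the saturated ring carbon breaks, to an open-chain thiocarbonyl compound with a cis middle double bond.

For the energies that answer the question, unless something else is named, barriers are counted from the minimum at the reactant end of the path and given in free energy (harmonic, 1 M), in the gas phase, at M06-2X/def2-TZVP//B3LYP-D3(BJ)/def2-SVP. As to the height of the step, the barrier in free energy (harmonic, 1 M) above the minimum at the reactant end of the path in the gas phase, always with the saddle point and the minima on both sides as optimised at B3LYP-D3(BJ)/def2-SVP, comes to 23.1 kcal/mol at B3LYP-D3(BJ)/def2-SVP, 21.8 kcal/mol at B3LYP/6-31G(d), 22.4 kcal/mol at B3LYP-D3(BJ)/6-31G(d), 28.4 kcal/mol at ωB97X-D/def2-SVP and 29.1 kcal/mol at M06-2X/def2-TZVP. The blind forecast of 27.0 kcal/mol for the barrier in free energy (harmonic, 1 M) above the minimum at the reactant end of the path at M06-2X/def2-TZVP//B3LYP-D3(BJ)/def2-SVP in the gas phase lies 2.1 kcal/mol under the calculated value. Between the two ends of the path, the calculation arrives at a reaction energy that comes to 23.4 kcal/mol between the minima at the two ends of the path, in free energy (harmonic, 1 M) at M06-2X/def2-TZVP//B3LYP-D3(BJ)/def2-SVP in the gas phase.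

The breaking bond is the next matter. The optimised geometry along the path has S5-C9 measuring 1.87 Å at the reactant end of the path and S5-C9 measuring 2.76 Å at the transition state. The forecast of 2.40 Å for S5-C9 is 0.36 Å shorter than the calculated value.

What of the electrons in that bond? Here, by bond order is meant the Wiberg bond order in the IAO basis, by charge the IAO charge, at B3LYP-D3(BJ)/def2-SVP. On sulfur, the calculation places S5 with a charge of 0.18 e at the reactant end of the path and S5 with a charge of -0.06 e at the transition state. The carbon end of the bond shows C9 with a charge of -0.01 e at the reactant end of the path and C9 with a charge of 0.15 e at the transition state.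

Where, then, does the saddle point stand? Its structure has a bond order of 0.22 for S5-C9, a bond order of 1.62 for S5-C4 and a bond order of 1.47 for C9-C6. The other ring bonds on the list come in with a bond order of 1.51 for C7-C8, a bond order of 1.28 for C6-C7 and a bond order of 1.31 for C8-C4. S5-C9 stands at 81% of its change in bond order. The blind forecast that the transition state would be late holds: the saddle point is late.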